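Let us start with what the forecaster had on the board, and what it lacked. It saw the structures, the bonds that change, the level, the medium and the question put to it. It saw no energy, no distance and no charge from the calculation. We begin where it began, with the drawing: `C[Se@:9](=[O:4])[C@:5](C)(c1ccccc1)[CH3:7]>>C[Se:9][OH:4].C[C:5](c1ccccc1)=[CH2:7]`. As drawn, from left to right, this step is a selenoxide syn elimination.

Take the left side slowly. Se9 carries a methyl group, the oxygen O4 and the carbon C5. C5 bears a methyl group, a phenyl ring and the methyl carbon C7, and H7 is one of the hydrogens on C7. On the right we have two molecules: one holds Se9, O4 and H7, and the other is an alkene with C5 and C7 at its double bond and the phenyl ring on C5. Compare the two sides and the changes are plain. H7-C7 breaks, C5-Se9 breaks, H7-O4 forms, Se9-O4 drops to a single bond, and C7-C5 rises to a double bond. Everything so far can be read off the drawing.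

Now the forecaster's thinking. The forecaster reasoned that C5-Se9 would be long and weak. It reasoned that O4 should be strongly basic. It argued that the new double bond should be conjugated with the phenyl ring and should stabilise the transition state. The forecaster judged that the cyclic arrangement of the reacting atoms would be easy to reach. The forecaster concluded that these features should ease the climb, and it guessed a value for the barrier. It expected C5-Se9 to be stretched at the transition state. It expected H7-C7 to be stretched as well, with H7 on its way to O4. The forecaster reasoned that both bond changes should be partly advanced at the transition state. It concluded that the transition state should be central since the reaction should release energy overall.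

Now we turn to the calculation, taking the height of the step, then the lengths, then the shape of the saddle point. Unless something else is named, an energy here is an electronic energy at ωB97M-V/def2-TZVP on geometries from B3LYP-D3(BJ)/def2-SVP in the gas phase, and a barrier is counted from the minimum at the reactant end of the path. The climb comes out as a barrier of 23.3 kcal/mol in electronic energy above the minimum at the reactant end of the path at ωB97M-V/def2-TZVP//B3LYP-D3(BJ)/def2-SVP in the gas phase. The blind forecast of 18.0 kcal/mol for the barrier in electronic energy above the minimum at the reactant end of the path at ωB97M-V/def2-TZVP//B3LYP-D3(BJ)/def2-SVP in the gas phase lies 5.3 kcal/mol under the calculated value. For the whole step, with both products on the right, we have a -5.5 kcal/mol reaction energy in electronic energy between the minima at the two ends of the path at ωB97M-V/def2-TZVP//B3LYP-D3(BJ)/def2-SVP in the gas phase.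

Now the lengths, one bond at a time, starting from the bond that H7 leaves. The calculation takes us from H7-C7 measuring 1.10 Å at the reactant end of the path to H7-C7 measuring 1.27 Å at the transition state. The forecast of 1.35 Å for H7-C7 is 0.08 Å longer than the calculated value and counts as a hit. On the oxygen side of that hydrogen we have H7-O4 measuring 1.36 Å, and then H7-O4 measuring 0.98 Å at the product end of the path. Next we look at the bond to selenium. The path carries us from C5-Se9 measuring 2.08 Å at the reactant end of the path to C5-Se9 measuring 2.65 Å at the transition state. For this stretch, the forecast of 2.40 Å for C5-Se9 is 0.25 Å shorter than the calculated value. The four atoms H7, C7, C5 and Se9 span a dihedral, and the optimised structure shows an angle H7-C7-C5-Se9 of 9° at the transition state.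

Lengths give one view of the saddle point, and bond orders and charges give another. Bond orders are Wiberg bond orders in the IAO basis and charges are IAO charges, at B3LYP-D3(BJ)/def2-SVP. For the three drawn bonds we read a bond order of 0.56 for H7-C7 at the transition state, a bond order of 0.34 for H7-O4 and a bond order of 0.34 for C5-Se9. The bond order of C5-Se9 at the transition state, 0.34, is smaller than that of H7-C7, 0.56. The bond between the two alkene carbons carries a bond order of 1.28 for C7-C5 at the transition state.

Charge moves as well. Selenium shows 1.05 e on Se9 at the reactant end of the path and then 0.66 e on Se9 at the transition state. Oxygen shows -0.87 e on O4 at the reactant end of the path and then -0.72 e on O4 at the transition state. At the carbon that loses selenium we find -0.07 e on C5 at the reactant end of the path and then 0.07 e on C5 at the transition state.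

How far has each bond come? H7-C7 stands at 42% of its change in bond order, and H7-O4 stands at 40% of its change in bond order. H7-C7 and H7-O4 are about equally far along at the transition state, and along the path H7-C7 and H7-O4 change together. C5-Se9 stands at 55% of its change in bond order at the transition state. For the set as a whole, the three forming and breaking bonds have made 46% of their change in bond order on average, with a synchronicity of 0.90 at the transition state. The path has a single stage. On the look of the saddle point, the blind forecast that the transition state would be central holds: the transition state is central.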